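The question is which bonds change in the step `Fc1c(F)c(F)c([C:9]2=[CH:8][CH2:6]C[CH2:3]2)c(F)c1F>>Fc1c(F)c(F)c([C:9]2=[CH:3]C[CH:6]=[CH:8]2)c(F)c1F.[H][H]`, and how high its barrier is.

H6-H3 has to form, and H6-C6 and C3-H3 have to break. That makes one new bond and two lost ones, all at the two hydrogens, and three further bonds of the carbon ring change their order. C6-C8 rises to a double bond, C9-C3 rises to a double bond, and C8-C9 drops to a single bond.

Now the structures. The reactant `Fc1c(F)c(F)c([C:9]2=[CH:8][CH2:6]C[CH2:3]2)c(F)c1F` is a cyclopentene, a five-membered carbon ring with one double bond, C8-C9. C9 carries the pentafluorophenyl group, and C8 carries one hydrogen. C6 is joined to C8, and C3 is joined to C9. Each of C6 and C3 holds two hydrogens as drawn and gives up one of them: H6 leaves C6 and H3 leaves C3.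

C6 and C3 are not bonded to each other. Both are bonded to the one unlabelled ring carbon, and that carbon keeps its two hydrogens, so it stands as a methylene group on both sides of the arrow. The two departing hydrogens therefore come from the two carbons flanking this methylene group.

The organic product `Fc1c(F)c(F)c([C:9]2=[CH:3]C[CH:6]=[CH:8]2)c(F)c1F` is a cyclopentadiene, and the ring is still five-membered, now with two double bonds. The pentafluorophenyl group stays on C9 and its ring is the same on both sides. The other product is molecular hydrogen, `[H][H]`.

What remains is the energy of the path from the reactant to these two products.

Energies are electronic, at B3LYP-D3(BJ)/def2-SVP; the barrier is counted from the minimum at the reactant end of the path; each number in a solvent rests on single points at the gas-phase geometries and is set against the gas phase; 0.5 kcal/mol or less counts as about the same. For this step the calculation gives a barrier of 60.5 kcal/mol in the gas phase. In the conductor-like model acetonitrile lowers the barrier by 0.5 kcal/mol and toluene lowers it by 0.3 kcal/mol: both count as about the same as in the gas phase. In SMD acetonitrile lowers the barrier by 0.3 kcal/mol and toluene raises it by 0.1 kcal/mol: both count as about the same as in the gas phase. For each solvent the two continuum models, the conductor-like one and SMD, give barriers within 0.5 kcal/mol of each other. By charge is meant the IAO charge.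

The named atoms are the ring carbons C6, C3, C8 and C9 and the hydrogens H3 and H6, and at them H6-H3 forms, H6-C6 and C3-H3 break, C6-C8 and C9-C3 rise to double bonds, and C8-C9 drops to a single bond.

At the transition state the named atoms bear 0.36 e less charge, signs aside, than at the reactant end of the path. Of every 100 steps computed alike whose named atoms bear over 0.10 e less charge, signs aside, at the transition state, acetonitrile in the conductor-like model lowers the barrier in 31, leaves it about the same in 37 and raises it in 32: this step is one of the 37 with about the same barrier; in SMD acetonitrile leaves this step's barrier about the same.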